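The alkene `C/[CH:7]=[CH:2]/C(F)(F)F` has one substituent on each reacting carbon: C7 carries a methyl group and C2 a trifluoromethyl group. Its partner `C[C:5]1=[N+:4]([O-:9])CCC1` is a five-membered ring in which C5 carries a methyl group and stands next to N4; N4 bears a formal positive charge and O9, bonded to it, a formal negative charge. The reaction as drawn joins these two molecules: `C[C:5]1=[N+:4]([O-:9])CCC1.C/[CH:7]=[CH:2]/C(F)(F)F>>C[C@@:5]12CCC[N:4]1[O:9][C@H:7](C)[C@H:2]2C(F)(F)F`. As drawn, from left to right, this step is a 1,3-dipolar cycloaddition of a nitrone to an alkene.

Two bonds must form, C5-C2 and O9-C7, and a new ring closes through C5, N4, O9, C7 and C2. C5-N4 drops to a single bond, and C2-C7 drops to a single bond. The transition state located for this step is endo, with the methyl group on the alkene as the reference group. The saddle point and the minima on both sides were optimised at B3LYP-D3(BJ)/def2-SVP, and each of the three remaining levels is a single point on those geometries.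

Two questions stay open for this one saddle point. How far does the barrier differ from level to level, and how high is it at each? The discussion concerns these levels alone and offers no ranking of them. For the energies that come next, unless something else is named, barriers are counted from the separated molecules and given in electronic energy, in the gas phase, at B3LYP-D3(BJ)/def2-SVP.

Consider the shifts in turn, beginning with the level that shares a functional name with the geometry's own level. From B3LYP-D3(BJ)/def2-SVP to B3LYP/6-31G(d)//B3LYP-D3(BJ)/def2-SVP the barrier, counted from the separated molecules, rises by 11.1 kcal/mol (this shift includes the effect of dropping the dispersion correction); both barriers are in electronic energy in the gas phase. For the second single-point level, from B3LYP-D3(BJ)/def2-SVP to M06-2X/6-311+G(d,p)//B3LYP-D3(BJ)/def2-SVP the barrier, counted from the separated molecules, rises by 4.0 kcal/mol; both barriers are in electronic energy in the gas phase. For the third, from B3LYP-D3(BJ)/def2-SVP to PBE0-D3(BJ)/def2-TZVP//B3LYP-D3(BJ)/def2-SVP the barrier, counted from the separated molecules, rises by 6.2 kcal/mol; both barriers are in electronic energy in the gas phase.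

What do the barriers themselves come to? For the geometry's own level, the calculation returns an 8.0 kcal/mol barrier above the separated molecules, in electronic energy at B3LYP-D3(BJ)/def2-SVP in the gas phase. The sequence continues with a 19.1 kcal/mol barrier above the separated molecules, in electronic energy at B3LYP/6-31G(d)//B3LYP-D3(BJ)/def2-SVP in the gas phase. Next stands a 12.0 kcal/mol barrier above the separated molecules, in electronic energy at M06-2X/6-311+G(d,p)//B3LYP-D3(BJ)/def2-SVP in the gas phase. The series closes with a 14.2 kcal/mol barrier above the separated molecules, in electronic energy at PBE0-D3(BJ)/def2-TZVP//B3LYP-D3(BJ)/def2-SVP in the gas phase.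

A separate question concerns the two ends of the step: what separates the reactants from the bicyclic product at each level? The geometry's own level yields a reaction energy that comes to -25.6 kcal/mol between the separate, relaxed molecules of the two sides, in electronic energy at B3LYP-D3(BJ)/def2-SVP in the gas phase. In the same order of levels, the next entry is a reaction energy that comes to -16.5 kcal/mol between the separate, relaxed molecules of the two sides, in electronic energy at B3LYP/6-31G(d)//B3LYP-D3(BJ)/def2-SVP in the gas phase. Then comes a reaction energy that comes to -30.2 kcal/mol between the separate, relaxed molecules of the two sides, in electronic energy at M06-2X/6-311+G(d,p)//B3LYP-D3(BJ)/def2-SVP in the gas phase. The remaining level gives a reaction energy that comes to -24.6 kcal/mol between the separate, relaxed molecules of the two sides, in electronic energy at PBE0-D3(BJ)/def2-TZVP//B3LYP-D3(BJ)/def2-SVP in the gas phase.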